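For the step `O=CN[CH:8](O)[CH2:3][NH2:5]>>[NH2+:5]=[CH-:3].O=CN[CH2:8]O`, how far does the barrier differ between two levels of theory on one set of geometries, and what is to be allowed for on a next step of its class? The reactant `[NH2:5][CH2:3][CH:8](O)NC=O` is a formamide whose nitrogen is bonded to C8, at one end of a two-carbon chain. Besides that nitrogen and its bond to C3, C8 bears a hydroxyl group and one hydrogen. C3, next to it, bears the amino nitrogen N5 and two hydrogens, one of which is H3. The steps of one class all share one pattern of changing bonds between the same elements; in this step a carbon-hydrogen bond forms, a carbon-carbon bond breaks, a carbon-hydrogen bond breaks and a carbon-nitrogen single bond becomes a double bond; the members are steps that start from one molecule, taken from two public data sets and computed anew. For the class it counts which bonds change and which of them share an atom, nothing else in the molecule; no member has more than 10 non-hydrogen atoms. One molecule gives two in this step: C8-C3 breaks, and H3 passes from C3 to C8, with C3-H3 breaking and C8-H3 forming. C3-N5 rises to a double bond. At the saddle point, C8, C3 and H3 form a three-membered ring, and N5 lies outside it. In the one-carbon product `[CH-:3]=[NH2+:5]`, C3 bears one hydrogen and a formal negative charge, while N5 bears two hydrogens and a formal positive charge. In the other product, `O=CN[CH2:8]O`, C8 now bears the former H3 as its second hydrogen. Geometries from B3LYP-D3(BJ)/def2-SVP; on them electronic energies in the gas phase, barriers from the minimum at the reactant end of the path. At B3LYP-D3(BJ)/def2-SVP this step's barrier is 76.5 kcal/mol, at ωB97M-V/def2-TZVP 84.7 kcal/mol: a move by +8.2 kcal/mol. For that change the class's median is +5.3 kcal/mol over 94 steps computed alike; eight of ten lie between +0.8 kcal/mol and +9.3 kcal/mol; this step lies inside that span. The rule to carry over to a next step of this class computed alike: barrier at B3LYP-D3(BJ)/def2-SVP plus the class's median gives the barrier at ωB97M-V/def2-TZVP, within 4.5 kcal/mol for eight of ten or more of the steps counted. This step's own barriers, 76.5 kcal/mol at B3LYP-D3(BJ)/def2-SVP and 84.7 kcal/mol at ωB97M-V/def2-TZVP, differ by 8.2 kcal/mol; once the median is added the distance is 2.9 kcal/mol (the sum: 81.8 kcal/mol): within the allowance. This step is itself among the 94 steps counted.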